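`[CH:1]#[N+:7][CH2-:2].CC(=O)N(C)[CH:3]=[CH2:8]>>CC(=O)N(C)[C@@H:3]1[CH2:2][N:7]=[CH:1][CH2:8]1`

`[CH:1]#[N+:7][CH2-:2].N#CC[CH:3]=[CH2:8]>>N#CC[C@@H:3]1[CH2:2][N:7]=[CH:1][CH2:8]1`

As drawn, from left to right, either reaction is a 1,3-dipolar cycloaddition of a nitrile ylide to an alkene.

Same in both: the nitrile ylide, with C1 as its hydrogen-bearing end, N7 in the middle with the formal plus charge, and C2 as the methylene end with the formal minus charge. Same too is the alkene core: C8 is a terminal methylene, doubly bonded to C3, and C3 carries one hydrogen and one substituent. Two bonds form, C1-C8 and C2-C3, and neither reaction breaks a bond as drawn. C8-C3 drops to a single bond. C1 and N7 stay joined, now by a double bond in place of the triple bond, and the formal charges are gone in the product.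

The one thing changed is the substituent, and it sits directly on C3, an atom that gains a bond. In the acetyl(methyl)amino member, it is an amide nitrogen that also carries a methyl and an acetyl group, so the alkene partner is a vinyl amide. In the cyanomethyl member, it is a methylene carrying a cyano group, so the alkene partner is a nitrile with an allyl chain. Each product is a five-membered ring of four carbons and one nitrogen, with one carbon-nitrogen double bond. The substituent stays on C3, now a ring carbon bonded to C2 and C8.

The two barriers have the same kind of zero: the separated molecules; both kinds of energy are computed on one set of geometries, optimised at B3LYP-D3(BJ)/def2-SVP, with the harmonic frequencies from there; the level B3LYP-D3(BJ)/def2-SVP and the gas phase apply to every barrier here; at 1.0 kcal/mol or less a gap counts as too close to call; for the free energies every molecule counts as an ideal gas at 1 atm and 298.15 K; from two separated molecules a barrier in free energy also counts the free motion that is lost when the two move as one at the saddle point, which the electronic energy leaves out.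

The acetyl(methyl)amino member comes to a barrier of 7.7 kcal/mol in electronic energy, the cyanomethyl member to one of 3.2 kcal/mol; the gap is 4.5 kcal/mol, and the lower barrier is the cyanomethyl member's.

In free energy the barrier is 20.5 kcal/mol for the acetyl(methyl)amino member and 16.2 kcal/mol for the cyanomethyl member; between the two lies a gap of 4.3 kcal/mol, the cyanomethyl member being the lower.

With the change of the kind of energy the acetyl(methyl)amino member's barrier moves by +12.8 kcal/mol and the cyanomethyl member's by +13.0 kcal/mol; taken as the cyanomethyl member's barrier less the acetyl(methyl)amino member's, the gap is -4.5 kcal/mol in electronic energy and -4.3 kcal/mol in free energy, a move of 0.2 kcal/mol.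

Over 84 counted pairs, made of 96 reactions of this class, the same change of the kind of energy moves a barrier by 13.1 kcal/mol in the median and a pair's gap by 0.3 kcal/mol, sizes without sign; eight of ten gaps move by 0.7 kcal/mol or less; of the 57 pairs whose gap is called in electronic energy, the order in free energy is the same in 55, the reverse in none and too close to call in 2; the class's count takes in this pair too.

If a further pair of this class is in question, take the gap in electronic energy as the estimate of the gap in free energy, usually to within 0.7 kcal/mol; the barriers themselves move at least twice as far: 13.1 kcal/mol in the median against 0.3 kcal/mol; what is counted is what the change of the kind of energy does to a pair's gap, not the error of the harmonic treatment.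

This pair's own move of the gap, 0.2 kcal/mol, lies within the 0.7 kcal/mol that covers eight cases of ten; and the order stands: the lower barrier is the cyanomethyl member's in electronic energy and in free energy.

How often such an estimate holds was counted on some computed cases of the class; for further cases it may hold less often.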